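How do I read this step from its structures, and how far does its barrier differ between the settings of the calculation?

The ring in which the bonds change has five atoms at the transition state, and the reaction as drawn tells you which five: `COC(=O)[N-:6]/[N+:7](C)=[N:4]/C.c1cc([C:1]#[CH:3])co1>>COC(=O)[N:6]1[N:7](C)[N:4](C)[C:1](c2ccoc2)=[CH:3]1`. Take the left side slowly. One partner is a chain of three nitrogens, N6, N7 and N4. N6 carries the methoxycarbonyl group and the formal negative charge. N7, in the middle, carries a methyl group and the formal positive charge. N4, at the other end, carries a methyl group of its own and is joined to N7 by a double bond. The other partner is an alkyne, with a triple bond between C1 and C3. C1 carries the furan ring, and C3 carries the hydrogen.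

Now look at the right side and ask what is joined to what. N4 is bonded to C1, and N6 is bonded to C3. Each end of the nitrogen chain has met one end of the triple bond, so a ring closes through N6, N7, N4, C1 and C3. Note the pairing: the end with the methoxycarbonyl group goes to the carbon with the hydrogen, and the end with the methyl group goes to the carbon with the furan ring. Two bonds form, N4-C1 and N6-C3, in the same step. N4-N7 drops to a single bond, and C1-C3 drops to a double bond. N7-N6 is drawn single on both sides. The product as drawn has no charged atom. The furan ring, the methoxycarbonyl group and both methyl groups stay on the atoms that carried them.

Energies are electronic, at B3LYP-D3(BJ)/def2-SVP; the barrier is counted from the complex of the two partners; each number in a solvent rests on single points at the gas-phase geometries and is set against the gas phase; 0.5 kcal/mol or less counts as about the same. For this step, the calculation finds a barrier of 16.9 kcal/mol in the gas phase. The conductor-like model raises the barrier by 1.1 kcal/mol in acetonitrile and raises it by 0.6 kcal/mol in toluene. SMD raises the barrier by 0.4 kcal/mol in acetonitrile and lowers it by 0.4 kcal/mol in toluene: both count as about the same as in the gas phase. Between the conductor-like model and SMD the barrier differs most for toluene: by 1.0 kcal/mol, SMD's being the lower. The charges are IAO charges. The labelled atoms are the chain nitrogens N6, N7 and N4 and the alkyne carbons C1 and C3; at them N4-C1 and N6-C3 form, N4-N7 drops to a single bond and C1-C3 drops to a double bond. The labelled atoms bear 0.29 e less charge, whatever its sign, at the transition state than at the reactant end of the path. Of every 100 steps computed alike whose labelled atoms bear over 0.10 e less charge, signs aside, at the transition state, acetonitrile in the conductor-like model lowers the barrier in 31, leaves it about the same in 35 and raises it in 34: this step is one of the 34 with the higher barrier; in SMD acetonitrile leaves this step's barrier about the same.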